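`C/C=C/[C:9](N)=[O+:2]\[O-:8]`

Two bonds are at issue in this step: C9-O8 forms, and C9-O2 drops to a single bond. The starting structure `C/C=C/[C:9](N)=[O+:2]\[O-:8]` carries on C9 an amino group, a propenyl chain and a double bond to O2. O2 bears a formal positive charge and is joined to the terminal O8, which bears the formal negative charge. In the product `C/C=C/[C:9]1(N)[O:8][O:2]1` both formal charges are gone. C9, O2 and O8 are then linked to one another by single bonds, while the amino group and the propenyl chain remain on C9 as drawn. At the saddle point the reacting atoms form a ring of three atoms, C9, O2 and O8.

The case is of interest here as an illustration of what a quoted barrier depends on. The saddle point and the minima on both sides of it were optimised at one level only, and every other level enters as single points on those structures. How high is the climb to ring closure, and by how much does the value move when the level is changed? For the convention of what comes next, the level is B3LYP-D3(BJ)/def2-SVP in the gas phase and the energies are given in electronic energy, unless something else is named; a barrier is counted from the minimum at the reactant end of the path.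

The shifts are taken up ahead of the absolute values. The calculation gives that going from B3LYP-D3(BJ)/def2-SVP to M06-2X/def2-TZVP//B3LYP-D3(BJ)/def2-SVP, in electronic energy in the gas phase, lowers the barrier, counted from the minimum at the reactant end of the path, by 1.2 kcal/mol. For the remaining level, the calculation gives that going from B3LYP-D3(BJ)/def2-SVP to ωB97M-V/def2-TZVP//B3LYP-D3(BJ)/def2-SVP, in electronic energy in the gas phase, lowers the barrier, counted from the minimum at the reactant end of the path, by 2.6 kcal/mol.

The barriers themselves come in the same order of levels: with the saddle point and the minima on both sides kept as optimised at B3LYP-D3(BJ)/def2-SVP, the barrier in electronic energy above the minimum at the reactant end of the path in the gas phase comes to 13.3 kcal/mol at B3LYP-D3(BJ)/def2-SVP, 12.0 kcal/mol at M06-2X/def2-TZVP and 10.7 kcal/mol at ωB97M-V/def2-TZVP.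

What remains is the energy change of the ring closure from one end of the path to the other. For the geometry's own level the calculation gives a reaction energy in electronic energy between the minima at the two ends of the path at B3LYP-D3(BJ)/def2-SVP in the gas phase that comes to -10.4 kcal/mol. Next comes a reaction energy in electronic energy between the minima at the two ends of the path at M06-2X/def2-TZVP//B3LYP-D3(BJ)/def2-SVP in the gas phase that comes to -16.9 kcal/mol. The series closes with a reaction energy in electronic energy between the minima at the two ends of the path at ωB97M-V/def2-TZVP//B3LYP-D3(BJ)/def2-SVP in the gas phase that comes to -16.1 kcal/mol.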